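`CC(C)(C)/[C:7](=[CH:8]/[CH:1]=[N:3]/C)[O:4][C:9](C)=O`

Look at N3-C9 and O4-C9, the bonds to be made and broken, in `CC(C)(C)/[C:7](=[CH:8]/[CH:1]=[N:3]/C)[O:4][C:9](C)=O>>CC(C)(C)[C:7](/[CH:8]=[CH:1]\[N:3](C)[C:9](C)=O)=[O:4]`. As drawn, from left to right, this step is a 1,5-shift of an acyl group from oxygen to nitrogen. What are you looking at on the left? It is one open chain. A tert-butyl group and the oxygen O4 both sit on C7, C7 is double-bonded to C8, C8 is joined to C1, and C1 is double-bonded to N3, which carries a methyl group. O4 bears an acetyl group, whose carbonyl carbon is C9. The left side holds an enol ester and an imine in one molecule. And on the right? N3 is bonded to three carbons: the methyl carbon, C1 and C9, and C9 is the carbonyl carbon of an amide. O4 is the ketone oxygen on C7. What happens to the bonds in between? N3-C1 drops to a single bond. C1-C8 rises to a double bond. C8-C7 drops to a single bond. C7-O4 rises to a double bond. Every barrier is taken from the reactant at its lowest located minimum; the structures are the gas-phase ones throughout, and a solvent model is laid on them in single-point calculations; the level is B3LYP-D3(BJ)/def2-SVP throughout, and the kind of energy is electronic. For this step the calculation gives a barrier of 7.4 kcal/mol in the gas phase and of 5.2 kcal/mol in a conductor-like polarizable continuum model of acetonitrile: the change of medium shifts the barrier by -2.2 kcal/mol. With 155 steps of this class counted, the median shift of the barrier is -1.8 kcal/mol; eight of ten lie between -2.9 kcal/mol and -0.5 kcal/mol; this step belongs to those counted and lies within that span. Turning to a further step of this class, its barrier in the gas phase less 1.8 kcal/mol stands for the one in the conductor-like model of acetonitrile; the margin that goes with the estimate is 1.3 kcal/mol, the farthest that the span runs from its median; the margin speaks of the shift alone and leaves open whether the continuum model is right; the margin of this class is larger than half of its median shift (1.3 kcal/mol against 1.8 kcal/mol): in eight of ten counted steps the barrier shifts the same way, by -2.9 kcal/mol at one end and -0.5 kcal/mol at the other. This step's barrier by the rule is 7.4 kcal/mol less 1.8 kcal/mol, which is 5.6 kcal/mol, and the calculation in the conductor-like model of acetonitrile has 5.2 kcal/mol, a distance of 0.4 kcal/mol, inside the margin; with nothing taken off the gap would be 2.2 kcal/mol.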